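`Fc1ccccc1[C:7](=[CH:5]/[CH:8]=[CH2:3])/[CH:9]=[CH:11]\[CH3:1]`

The bond to be made is H1-C3 and the bond to be broken is H1-C1, in the reaction as drawn: `Fc1ccccc1[C:7](=[CH:5]/[CH:8]=[CH2:3])/[CH:9]=[CH:11]\[CH3:1]>>Fc1ccccc1[C:7](/[CH:5]=[CH:8]\[CH3:3])=[CH:9]/[CH:11]=[CH2:1]`. The step drawn here, read from left to right, is a [1,7]-sigmatropic hydrogen shift.

What is the reactant? Its seven chain carbons run C3, C8, C5, C7, C9, C11, C1, and three carbon-carbon double bonds lie along them: between C3 and C8, between C5 and C7, and between C9 and C11. The chain is open at both ends. C3 is a methylene end with two hydrogens. C1 is a methyl carbon with three hydrogens, and H1 is one of these. C5, C8, C9 and C11 each bear one hydrogen. C7 bears no hydrogen; it carries the one substituent of the chain, a benzene ring with fluorine on the ring carbon next to the point of attachment. The C9-C11 double bond is drawn cis, with C7 and C1 on the same side.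

What has to change along the chain besides the two bonds to H1? C1-C11 rises to a double bond, C9-C7 rises to a double bond, and C5-C8 rises to a double bond. C11-C9 drops to a single bond, C7-C5 drops to a single bond, and C8-C3 drops to a single bond. The fluorinated ring is drawn unchanged on both sides.

What is new in the product? C3 is now the methyl carbon and holds the former H1, C1 is now the methylene end, and the new C5-C8 double bond is drawn cis, with C7 and C3 on the same side. Read without its labels, the product is the very structure of the reactant, `C=C/C=C(\C=C/C)c1ccccc1F`.

Both barriers are electronic energies in the gas phase, counted from the reactant at its lowest located minimum, on geometries from B3LYP-D3(BJ)/def2-SVP.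

At B3LYP-D3(BJ)/def2-SVP this step's barrier is 21.2 kcal/mol, at B3LYP-D3(BJ)/def2-TZVP 23.1 kcal/mol: a move by +1.9 kcal/mol. The class's own record, 151 steps computed alike: a median move of +2.1 kcal/mol, eight of ten from +1.8 kcal/mol to +2.7 kcal/mol: this step lies inside that span. For a next step of this class computed alike: add the class's median to the barrier at B3LYP-D3(BJ)/def2-SVP and allow for 0.6 kcal/mol: so near the sum came to the barrier at B3LYP-D3(BJ)/def2-TZVP in eight of ten or more of these steps. On this step itself 21.2 kcal/mol with the median added gives 23.3 kcal/mol, 0.2 kcal/mol from the 23.1 kcal/mol at B3LYP-D3(BJ)/def2-TZVP: within that allowance.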